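Student: Which bonds change when these two molecules meet, and what margin do I keep on the barrier of a further step of this class?

Tutor: Start with the groups that sit on the reacting atoms, as drawn in `C[C:3]#[N+:2][CH2-:9].C[C:5]#[C:4]c1cccc([N+](=O)[O-])c1>>C[C:3]1=[N:2][CH2:9][C:5](C)=[C:4]1c1cccc([N+](=O)[O-])c1`. The step drawn here, read from left to right, is a 1,3-dipolar cycloaddition of a nitrile ylide to an alkyne. Take the first molecule, `[CH2-:9][N+:2]#[C:3]C`. C3 bears a methyl group and is joined to N2 by a triple bond. N2 carries the formal positive charge and is bonded to C9. C9 is a methylene end and carries the formal negative charge. The chain of C3, N2 and C9 thus has a carbon at each end, and these two carbons are the ones that take up new bonds. Now take the second molecule, `C[C:5]#[C:4]c1cccc([N+](=O)[O-])c1`. Its two alkyne carbons bear different groups. C5 bears a methyl group. C4 bears a phenyl ring, and that ring has a nitro group in the meta position relative to C4. Two bonds form between the molecules. C3-C4 is a new bond, and it links the methyl-bearing carbon of the ylide to the aryl-bearing carbon of the alkyne. C9-C5 is a new bond as well, and it links the methylene end to the methyl-bearing carbon of the alkyne. The product, `C[C:3]1=[N:2][CH2:9][C:5](C)=[C:4]1c1cccc([N+](=O)[O-])c1`, has a new five-membered ring. In that ring, a double bond joins C3 to N2 and another joins C4 to C5, where the alkyne had its triple bond. C9 is now a ring methylene, and the two formal charges are gone. In this class two molecules meet at the saddle point; its barriers here are measured from the separated molecules, at B3LYP-D3(BJ)/def2-SVP, on that level's own geometries and harmonic frequencies, each gas ideal at 1 atm, 298.15 K. A Gibbs free energy of activation adds to the electronic barrier the changes in zero-point energy, thermal enthalpy and, times minus the temperature, entropy. For this step the calculation gives 5.0 kcal/mol in electronic energy and 18.5 kcal/mol in free energy: its correction is +13.5 kcal/mol. Two molecules become one unit at the saddle point, so free motion turns into vibration: the entropy term alone comes to +12.9 kcal/mol. The class is counted over 167 steps: their median correction is +12.6 kcal/mol, and four in five of them fall between +11.6 kcal/mol and +13.7 kcal/mol; the step told here lies inside that range. With 12.6 kcal/mol added, the electronic barrier met the barrier in free energy within 1.1 kcal/mol in at least four of five counted steps; the same serves for a further step of the class. Checked on this step itself: 17.6 kcal/mol from the rule, 18.5 kcal/mol from the calculation, a distance of 0.9 kcal/mol, inside the margin.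

How often such an estimate holds was counted on some computed cases of the class; for further cases it may hold less often.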